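The forecaster had the two drawn reactants, the drawn product, the list of bonds that change, and the name of the method and medium. It had no energy, no optimised geometry and no bond order. The reaction is `CC(=O)[N-:5][N+:4](C)=[CH2:3].C=CC[CH:8]=[CH2:7]>>C=CC[C@H:8]1[N:5](C(C)=O)[N:4](C)[CH2:3][CH2:7]1`, and partner A is `[CH2:3]=[N+:4](C)[N-:5]C(C)=O`, which bears C3, N4 and N5, and partner B is `C=CC[CH:8]=[CH2:7]`, which bears C7 and C8. In the drawing, N4 carries a formal positive charge and a methyl group, N5 carries a formal negative charge and an acetyl group, and C3 is an unsubstituted methylene end. In the other molecule C7 is a terminal methylene carbon, and C8 bears the chain that leads to the second double bond. C3-C7 forms and N5-C8 forms, so a ring closes, and the drawn product holds a five-membered ring with two adjacent nitrogen atoms.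

The forecaster reasoned that the acetyl group draws electron density from N5 and that this should weaken N5 as a nucleophile. It thought that C3 should be the most electrophilic and most accessible site of its molecule. It judged that C7 should be the most nucleophilic and most accessible end of the alkene. From these points the forecaster concluded that the carbon-carbon contact should be the shorter of the two partial bonds at the saddle point, and that the nitrogen-carbon contact should still be long there. For the barrier, the forecaster argued that a dipole lacking further stabilisation and a simple terminal alkene should meet at an accessible saddle point. With both contacts expected to be long and both molecules expected to be only slightly deformed, the transition state would lie on the early side.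

Geometry is the natural place to begin with the computed saddle point, which has the endo shape. The optimised structure has a C3-C7 distance of 2.14 Å at the transition state, to be set beside a C3-C7 distance of 1.54 Å at the product end of the path. The blind forecast of 2.20 Å for C3-C7 at the transition state is 0.06 Å longer than the calculated value and counts as a hit. The nitrogen end of the ring comes next, and the same structure shows an N5-C8 distance of 2.41 Å, against an N5-C8 distance of 1.48 Å at the product end of the path. For this second contact, the blind forecast of 2.50 Å for N5-C8 at the transition state is 0.09 Å longer than the calculated value and counts as a hit.

Lengths alone leave open how much bonding each contact carries. For that question, bond orders are Wiberg bond orders in the IAO basis and charges are IAO charges, at B3LYP-D3(BJ)/def2-SVP. On this measure C3-C7 has made 41% of its change in bond order at the transition state, and N5-C8 has made 24% of its change in bond order. Averaged over both contacts, the two forming bonds have made 33% of their change in bond order on average. On the position of the saddle point along the path, the blind forecast that the transition state would be early holds: this is an early transition state.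

The height of the saddle point remains. As a convention, what follows is electronic energy at M06-2X/def2-TZVP on geometries from B3LYP-D3(BJ)/def2-SVP in the gas phase wherever nothing else is named, with each barrier counted from the separated molecules. At the geometry level itself the calculation gives a barrier in electronic energy above the separated molecules at B3LYP-D3(BJ)/def2-SVP in the gas phase that comes to 5.4 kcal/mol. With the refined single-point energy the result is a barrier in electronic energy above the separated molecules at M06-2X/def2-TZVP//B3LYP-D3(BJ)/def2-SVP in the gas phase that comes to 10.9 kcal/mol. The blind forecast of 16.0 kcal/mol for the barrier in electronic energy above the separated molecules at M06-2X/def2-TZVP//B3LYP-D3(BJ)/def2-SVP in the gas phase lies 5.1 kcal/mol over the calculated value.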